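Look at what is drawn: `COC(OC)[C:6]1=[C:9](Cl)[CH2:5][S:3](=O)(=O)[CH2:8]1>>COC(OC)[C:6]([C:9](Cl)=[CH2:5])=[CH2:8].O=[S:3]=O`. On the left stands a five-membered ring made of S3, C5, C9, C6 and C8. S3 carries two oxygens, each joined by a double bond, and its two ring neighbours, C5 and C8, are both methylene carbons. The ring's double bond lies between C6 and C9. C9, the neighbour of C5, bears the chlorine. C6, the neighbour of C8, bears a carbon with two methoxy groups and a hydrogen. So the two carbons on sulfur stand in different surroundings: one sits next to the chlorine-bearing carbon, the other next to the carbon with the dimethoxymethyl group.

Now turn to the right side. Sulfur has left the ring with both its oxygens as sulfur dioxide, and the four carbons C5, C9, C6 and C8 remain as an open chain. What must change? C5-S3 breaks and C8-S3 breaks. C5-C9 rises to a double bond, C6-C8 rises to a double bond, and C9-C6 drops to a single bond. The chlorine stays on C9, and the group with the methoxy oxygens stays on C6.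

As drawn, from left to right, this step is a cheletropic loss of sulfur dioxide from a 3-sulfolene to a diene.

That leaves three things open. Do C5-S3 and C8-S3 change together, or one after the other? Where along the path does the transition state lie? And how high is it?

You need two conventions for what comes next. Unless something else is named, an energy here is an electronic energy at B3LYP-D3(BJ)/def2-SVP in the gas phase, and a barrier is counted from the minimum at the reactant end of the path. By bond order is meant the Wiberg bond order in the IAO basis.

Now follow the path from the reactant end. At each point you will read two lengths and two bond orders, with the energy beside them, so put your eye on the two bonds to S3. 3% into the stretch of the path in which the bonds change, the electronic energy at B3LYP-D3(BJ)/def2-SVP in the gas phase stands at 6.5 kcal/mol above the minimum at the reactant end of the path; C5-S3 is 1.87 Å long (bond order 0.70), C8-S3 is 1.89 Å long (0.70).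

Move on to the top of the climb. Where does the transition state lie? The transition state comes at 51% of the stretch of the path in which the bonds change, and judged by how far the bond changes have come, the transition state is central. How high does it stand? The climb comes out as a barrier of 20.6 kcal/mol in electronic energy above the minimum at the reactant end of the path at B3LYP-D3(BJ)/def2-SVP in the gas phase. Beside that figure stands a barrier of 34.7 kcal/mol in electronic energy above the minimum at the reactant end of the path at ωB97M-V/def2-TZVP//B3LYP-D3(BJ)/def2-SVP in the gas phase.

How many stages are there on the way? The path has a single stage. And what of the two bonds to sulfur, do they change together or one after the other? C5-S3 reaches half of its change at 52% of the stretch of the path in which the bonds change. C8-S3 reaches half of its change at 43% of that stretch.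

Now go on past the saddle point and look once more at S3 and its two carbon neighbours. 76% into the stretch of the path in which the bonds change, the electronic energy at B3LYP-D3(BJ)/def2-SVP in the gas phase stands at 15.5 kcal/mol above the minimum at the reactant end of the path; C5-S3 is 2.52 Å long (bond order 0.16), C8-S3 is 2.67 Å long (0.11). At 76% of that stretch the path is not yet at its end: the energy there lies 13.1 kcal/mol above the minimum at the product end of the path. The step comes with a 2.4 kcal/mol reaction energy in electronic energy between the minima at the two ends of the path at B3LYP-D3(BJ)/def2-SVP in the gas phase. A basis as small as def2-SVP describes oxidised sulfur poorly. On the same geometries the more reliable ωB97M-V/def2-TZVP gives this step a reaction energy of +14.8 kcal/mol.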